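What stays the same on both sides of the step is every bond, in `c12ncnc([c:7]2[c:3](-[c:8]2[c:6](cc(Cl)c[cH:2]2)Cl)[cH:1]n1[C@@H]1O[C@@H](C[C@H]1O)CO)[NH2:5]`, compound P, and in `CC1(NC(CC(=C1)c1[cH:17][c:9](-[c:16]2[cH:18]cc(c[c:10]2[Cl:15])F)[c:14]2[cH:13]cc(=O)n(-c3c(Cl)cccc3Cl)c2c1)(C)C)C`, compound Q, and that is where my answer to your question about how these rings get past each other begins. In each the step is the passage of two linked aromatic rings through a common plane. Each axis joins a benzene ring, with one chlorine on a carbon beside the axis and a second halogen opposite the axis, to a carbon of a fused ring system. A neural network potential named OrbMol v2 gave both energies and geometries. The second halogen is a chlorine in compound P and a fluorine in compound Q. The drawings part on the fused side: C3 of compound P is a pyrrole carbon with a pyrimidine fused on, whereas C9 of compound Q is a benzene carbon with a pyridone fused on. Each fused side also holds a hydrogen out toward the incoming ring: H5 sits on the amino group of the pyrimidine, and H13 sits on the pyridone carbon bonded to C14.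

Picture the benzene ring swinging through the plane of the fused system, with each of its edges sweeping past an edge of the other ring. Walk round the pyrrole side first, atom by atom. Next to the axis of compound P, C1 bears a hydrogen, C7 belongs to a fused ring, C2 bears a hydrogen and C6 bears a chlorine. In the flat form of compound P C7 lines up with C2, and C1 with C6. At the transition state, where C7 of compound P meets C2, H5···H2 is down to 1.78 Å. At the transition state the angle between the two ring planes of compound P comes to 19°; it is about 55° in the form it leaves and about 55° in the form it reaches.

Now walk round the other axis in the same way, with the labels in hand. Around C16-C9 of compound Q, C14 belongs to a fused ring, C17 bears a hydrogen, C10 bears a chlorine and C18 bears a hydrogen. Going through the plane brings C10 of compound Q past C17 and C18 past C14. Where C10 of compound Q passes C17, the nearest approach is Cl15···H17 at 2.29 Å. At the saddle point, where C18 of compound Q meets C14, H18···H13 is down to 1.69 Å. The twist about C16-C9 of compound Q reads 11° in the transition structure, against about 70° in the form it leaves and about 80° in the form it reaches. C16-C9 of compound Q reads 1.51 Å at the saddle, against 1.49 Å in the form it leaves and 1.49 Å in the form it reaches. At the saddle point the angle C16-C9-C14 of compound Q comes to 125°; it is 120° in the form it leaves and 120° in the form it reaches.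

The potential was built to copy ωB97M-V/def2-TZVPD. Now read the energies, with one reference for each molecule. Barriers count from the starting minimum, in gas-phase electronic energy. The turning ring climbs to a saddle point 14.1 kcal/mol above the start for compound P, and the other axis has to clear a 23.3 kcal/mol barrier for compound Q. One starting conformer of each molecule was followed. The second minimum of compound P sits 1.1 kcal/mol above the first. End minus start of compound Q comes to 0.1 kcal/mol, and the two count as level. Each molecule has a single located saddle point here, and others may exist. Now set the climbs side by side. Compound P passes over a barrier 9.2 kcal/mol lower than that of compound Q. Keep the whole drawings in view as you read that figure: compound P carries an oxolane ring with hydroxyl and hydroxymethyl groups on its pyrrole nitrogen, while compound Q carries a dichlorophenyl group on its pyridone nitrogen and a methylated nitrogen ring on the carbon bonded to C17. The molecules differ in more than the groups next to the axis.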